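Two bonds have to be made in `CC(=O)[N-:8]/[N+:1](C)=[N:2]/C.CO[C:7](C)=[CH2:6]>>CO[C@@:7]1(C)[N:2](C)[N:1](C)[N:8](C(C)=O)[CH2:6]1`: N2-C7 and N8-C6. The step drawn here, read from left to right, is a 1,3-dipolar cycloaddition of an azimine to an alkene.

What becomes of the two double bonds? N2-N1 drops to a single bond, and C7-C6 drops to a single bond. Each of these atom pairs stays joined in the product.

What does the azimine bring? Its chain of three nitrogens runs N8, N1, N2. N8 bears the formal negative charge and an acetyl group. N1, in the middle, bears the formal positive charge and a methyl group, and a double bond joins it to N2. N2 bears a methyl group. The ends of the chain, N8 and N2, take the new bonds, and N1 takes none.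

What does the alkene bring? C7 bears a methoxy group and a methyl group. C6 is a methylene end with two hydrogens and no other group.

Which end meets which? N2, the end with the methyl group, bonds to C7, the carbon with the methoxy and methyl groups. N8, the end with the acetyl group, bonds to C6, the methylene end. The transition state of this step is exo. Endo and exo go by the alkene's methyl group here, and not by its ether group.

What is new in the product? A five-membered ring of N1, N2, N8, C6 and C7 has closed, and the formal charges on N1 and N8 are gone. C7 is now a stereocentre, drawn in one configuration, and bears the methoxy group, the methyl group, N2 and C6.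

On geometries from B3LYP-D3(BJ)/def2-SVP throughout: electronic energies in the gas phase, with barriers from the separated molecules. This step's barrier is 21.4 kcal/mol at B3LYP/def2-SVP and 11.0 kcal/mol at B3LYP-D3(BJ)/def2-SVP: it moves by -10.4 kcal/mol. Of its class 162 steps are computed alike: for them that move has a median of -10.3 kcal/mol, and eight of ten lie between -11.6 kcal/mol and -8.5 kcal/mol: this step lies inside that span. In eight of ten or more of these steps the class's median, added to the barrier at B3LYP/def2-SVP, gave the barrier at B3LYP-D3(BJ)/def2-SVP to within 1.8 kcal/mol: on a next step of the class computed alike allow for that much. This step's own sum, 11.1 kcal/mol, misses its barrier at B3LYP-D3(BJ)/def2-SVP by 0.1 kcal/mol: within the allowance; taken as it is, the barrier at B3LYP/def2-SVP misses that at B3LYP-D3(BJ)/def2-SVP by 10.4 kcal/mol; this step is itself among the 162 steps counted. This step's barrier is better taken from ωB97M-V/def2-TZVP, which on the same geometries gives 19.7 kcal/mol.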